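What does the step `[H]/N=[C:8](/[N:3]=[CH:1]/N)[C:2](C)=N>>[H]/N=[C-:8]/[N:3]=[C:1]=[NH2+].[H]/N=[CH:2]/C` make and break, and where does its barrier stand between two kinds of calculation and among the steps of its class? C2-H1 has to be made, and C8-C2 and C1-H1 have to be broken. The steps of its class are taken from two public data sets and computed anew: those in which the same pattern of bonds between the same elements forms, breaks and changes in order. The reactant is one open chain, with no ring and no formal charge. N3 stands at its centre, joined to C8 on one side and, by a double bond as drawn, to C1 on the other. C1 carries H1 and an amino group. C8 carries an imine nitrogen with its hydrogen, and it is tied to C2 by a single bond. C2 carries a methyl group and a second imine nitrogen, also with its hydrogen. The chain therefore holds three carbon-nitrogen double bonds as drawn. In the step, C1-H1 breaks and C2-H1 forms, so H1 leaves C1 and ends on C2. C8-C2 breaks as well, and the chain divides into two molecules. At the saddle point the reacting atoms C1, N3, C8, C2 and H1 form a ring of five atoms. The methyl group and both imine nitrogens stay on the carbons that held them. One product is an imine in which C2 now bears the former H1. The other keeps N3 between C8 and C1. Its C8 has two neighbours and a formal negative charge. Its C1 has no hydrogen and is doubly bonded to N3 and to the former amino nitrogen, which bears two hydrogens and a formal positive charge. Counted from the minimum at the reactant end of the path: electronic energies, gas phase, geometries from B3LYP-D3(BJ)/def2-SVP throughout. The barrier of this step: 64.9 kcal/mol at B3LYP/def2-SVP; 65.1 kcal/mol at B3LYP-D3(BJ)/def2-SVP; the move, +0.2 kcal/mol. The 79 steps of its class computed alike show -0.2 kcal/mol in the median for that change, eight of ten between -0.6 kcal/mol and +0.7 kcal/mol: this step lies inside that span. A small median move, -0.2 kcal/mol: what counts on a next step of this class computed alike is the allowance, 0.9 kcal/mol around the barrier at B3LYP/def2-SVP with the median added: it held in eight of ten or more of these steps. For this step the sum is 64.7 kcal/mol and the barrier at B3LYP-D3(BJ)/def2-SVP 65.1 kcal/mol: 0.4 kcal/mol apart, within the allowance; taken as it is, the barrier at B3LYP/def2-SVP misses that at B3LYP-D3(BJ)/def2-SVP by 0.2 kcal/mol; this step is itself among the 79 steps counted. This step's barrier is better taken from ωB97M-V/def2-TZVP, which on the same geometries gives 72.9 kcal/mol.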